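`C[C:2]1([N+:8](C)(C)[O-:9])CC[CH2:7]1`

Let us start at the board with what is drawn. C2 is a ring carbon in a ring of four atoms, and it carries a methyl group and the nitrogen N8. N8 carries two further methyl groups and the oxygen O9, with a formal positive charge on N8 and a formal negative charge on O9. The next ring carbon, C7, carries the hydrogen H7, so O9 and H7 sit on neighbouring ring carbons by way of N8.

Here is the step we have in front of us: `C[C:2]1([N+:8](C)(C)[O-:9])CC[CH2:7]1>>C[C:2]1=[CH:7]CC1.C[N:8](C)[OH:9]`. Reading across, H7-O9 forms, H7-C7 breaks and C2-N8 breaks, while C7-C2 rises to a double bond. As drawn, from left to right, this step is a Cope elimination.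

What should this cost? The forecaster reasoned that pushing N8 away from the substituted C2 would weaken C2-N8 and lower the barrier. It reasoned that H7 could reach O9 with ease across the nearly flat ring. The forecaster expected a barrier somewhat below that of an open-chain case. For the overall energy, the forecaster assumed that the bond bookkeeping would come close to balance. A double bond inside the four-membered ring should push the reaction energy positive, and the relief at C2 should hold that cost back.

Now we need a height, and first our terms: unless the sentence names something else, read every energy as electronic energy at ωB97M-V/def2-TZVP on geometries from B3LYP-D3(BJ)/def2-SVP in the gas phase and every barrier as measured from the reactant at its lowest located minimum. The calculation finds a 33.6 kcal/mol barrier in electronic energy above the reactant at its lowest located minimum at ωB97M-V/def2-TZVP//B3LYP-D3(BJ)/def2-SVP in the gas phase. The blind forecast of 25.0 kcal/mol for the barrier in electronic energy above the reactant at its lowest located minimum at ωB97M-V/def2-TZVP//B3LYP-D3(BJ)/def2-SVP in the gas phase proved 8.6 kcal/mol too low.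

Let us keep the same structures and change the method. Side by side, the barrier in electronic energy above the reactant at its lowest located minimum in the gas phase, always with the saddle point and the minima on both sides as optimised at B3LYP-D3(BJ)/def2-SVP, comes to 23.5 kcal/mol at B3LYP-D3(BJ)/def2-SVP, 25.8 kcal/mol at B3LYP/6-31G(d), 31.7 kcal/mol at ωB97X-D/6-311+G(d,p), 28.5 kcal/mol at ωB97X-D/def2-SVP and 33.6 kcal/mol at ωB97M-V/def2-TZVP. Taking the shifts one at a time, from B3LYP-D3(BJ)/def2-SVP to B3LYP/6-31G(d)//B3LYP-D3(BJ)/def2-SVP the barrier, counted from the reactant at its lowest located minimum, rises by 2.3 kcal/mol; both barriers are in electronic energy in the gas phase. Next, from B3LYP-D3(BJ)/def2-SVP to ωB97X-D/def2-SVP//B3LYP-D3(BJ)/def2-SVP the barrier, counted from the reactant at its lowest located minimum, rises by 5.0 kcal/mol; both barriers are in electronic energy in the gas phase. And from B3LYP-D3(BJ)/def2-SVP to ωB97X-D/6-311+G(d,p)//B3LYP-D3(BJ)/def2-SVP the barrier, counted from the reactant at its lowest located minimum, rises by 8.2 kcal/mol; both barriers are in electronic energy in the gas phase.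

Last, we surround the molecule with a continuum. Here the barrier, counted from the reactant at its lowest located minimum, rises by 4.4 kcal/mol on the way from the gas phase into a conductor-like polarizable continuum model of acetonitrile, at B3LYP-D3(BJ)/def2-SVP, in electronic energy. With the second model, the barrier, counted from the reactant at its lowest located minimum, rises by 3.1 kcal/mol on the way from the gas phase into the SMD (solvation model based on density) continuum model of acetonitrile, at B3LYP-D3(BJ)/def2-SVP, in electronic energy. For the other medium, the barrier, counted from the reactant at its lowest located minimum, rises by 2.4 kcal/mol on the way from the gas phase into a conductor-like polarizable continuum model of toluene, at B3LYP-D3(BJ)/def2-SVP, in electronic energy.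

Where does the step lead? The path closes with a reaction energy that comes to 5.7 kcal/mol in electronic energy between the minima at the two ends of the path at ωB97M-V/def2-TZVP//B3LYP-D3(BJ)/def2-SVP in the gas phase. The same path carries a reaction energy that comes to 2.9 kcal/mol in electronic energy between the minima at the two ends of the path at B3LYP-D3(BJ)/def2-SVP in the gas phase. The two sides then show a reaction energy that comes to 11.9 kcal/mol in electronic energy between the separate, relaxed molecules of the two sides at ωB97M-V/def2-TZVP//B3LYP-D3(BJ)/def2-SVP in the gas phase. The blind forecast of 6.0 kcal/mol for the reaction energy in electronic energy between the separate, relaxed molecules of the two sides at ωB97M-V/def2-TZVP//B3LYP-D3(BJ)/def2-SVP in the gas phase proved 5.9 kcal/mol too low.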